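`O1O[C:5]1([OH:9])[CH:3]=[CH2:1]`

A ring of four atoms, C1, C3, C5 and O9, holds all the bond changes at the saddle point of the step `O1O[C:5]1([OH:9])[CH:3]=[CH2:1]>>O1O[C:5]1=[CH:3][CH2:1][OH:9]`. What changes in this step is this: a carbon-oxygen bond forms, a carbon-oxygen bond breaks, a carbon-carbon single bond becomes a double bond and a carbon-carbon double bond becomes a single bond; the class of this step holds steps that start from one molecule, taken from two public data sets and computed anew, that share one pattern of such changes with it. The class takes in which changing bonds share an atom and leaves out all else in a structure; in size the members go up to 10 non-hydrogen atoms. The reactant is a dioxirane: a three-membered ring of one carbon, C5, and two oxygen atoms bonded to each other. Outside the ring, C5 carries a hydroxyl group through O9 and a vinyl group through C3, and it bears no hydrogen. O9 bears one hydrogen and has C5 as its one carbon neighbour. In the vinyl group, C3 bears one hydrogen and is doubly bonded to C1, a terminal methylene carbon with two hydrogens. These atoms are linked in the chain C1, C3, C5, O9, and the two ends of that chain share no bond in the reactant. C5-O9 breaks, and C5 is left with the two ring oxygens and C3 as neighbours. C1-O9 forms between the two ends of the chain. C1-C3 drops to a single bond and C5-C3 rises to a double bond. In the product `[OH:9][CH2:1][CH:3]=[C:5]1OO1`, C1 bears two hydrogens and the hydroxyl group, C3 bears one hydrogen, and the ring carbon C5 bears neither hydrogen nor hydroxyl group. Measured from the minimum at the reactant end of the path, the two barriers share one level, B3LYP-D3(BJ)/def2-SVP, which also gave geometries and harmonic frequencies; the gas counts as ideal, 1 atm, 298.15 K; in this class one molecule passes through the saddle point. To reach a free energy of activation the electronic barrier is corrected for zero-point energy, for thermal enthalpy and, through minus the temperature times its change, for entropy. This step's barrier is 85.9 kcal/mol in electronic energy and 83.4 kcal/mol in free energy: a correction of -2.5 kcal/mol. 284 of this class's steps give a median correction of -2.2 kcal/mol; their middle four fifths span -3.3 kcal/mol to -0.7 kcal/mol; the step told here lies inside that range. With 2.2 kcal/mol taken off, the electronic barrier met the barrier in free energy within 1.5 kcal/mol in at least four of five counted steps; the same serves for a further step of the class. Here: 83.7 kcal/mol with the median correction, 83.4 kcal/mol by the calculation: 0.3 kcal/mol apart, inside the margin.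

How often such an estimate holds was counted on some computed cases of the class; for further cases it may hold less often.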